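`CC(=O)C[S:1]C.C[S+:6](C)[CH3:2]`

Two bonds change in this step: S1-C2 has to be made and C2-S6 has to be broken, as the reaction `CC(=O)C[S:1]C.C[S+:6](C)[CH3:2]>>CC(=O)C[S@@+:1](C)[CH3:2].C[S:6]C` shows. The step drawn here, read from left to right, is a bimolecular transfer of an alkyl group from an onium salt to a sulfide. The sulfide `C[S:1]CC(C)=O` brings S1. This sulfur atom is neutral and bears two carbon groups: a methyl group and a methylene carbon, which is attached in turn to the carbonyl carbon of a ketone group. The cation `C[S+:6](C)[CH3:2]` brings S6 and C2. Its sulfur atom S6 carries a formal positive charge and three methyl groups, and C2 is the carbon of one of these three. On the right of the arrow, `CC(=O)C[S+:1](C)[CH3:2]` has S1 with three carbon groups and the formal positive charge, while `C[S:6]C` has a neutral S6 with two methyl groups. The methyl group of C2 thus changes its sulfur atom, and the formal positive charge passes from S6 to S1. The ketone group takes part in neither bond change: it stands on the same methylene carbon on both sides of the arrow. So C2 is the one carbon atom that has a bond to sulfur made and a bond to sulfur broken.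

What remains open is how these two bonds look along the path, where the transition state lies and how high it stands. For the energies that come next, the level is B3LYP-D3(BJ)/ma-def2-SVP (with p functions on hydrogen) in a conductor-like polarizable continuum model of acetonitrile and the energies are given in electronic energy, unless something else is named; a barrier is counted from the complex of the two partners; the geometries were optimised in that medium too. For the bonds, the charges are IAO charges and the bond orders are of Wiberg's kind, in the IAO basis. The path runs in one stage. The atom to look at is C2, between S1 and S6: in the calculation, at 25% of the stretch of the path in which the bonds change the electronic energy at B3LYP-D3(BJ)/ma-def2-SVP (with p functions on hydrogen) in a conductor-like polarizable continuum model of acetonitrile is 18.1 kcal/mol above the complex of the two partners, with S1-C2 at 2.61 Å (bond order 0.17), C2-S6 at 2.13 Å (0.75).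

Where does the transition state lie? The transition state lies at 51% of the stretch of the path in which the bonds change. Judged by how far the bond changes have come at the transition state, 52% on average (under 40% early, over 60% late), the transition state is central; the per cent of the stretch says where it lies on the way, which is another measure.

How high does the transition state stand? The path carries a barrier of 24.7 kcal/mol in electronic energy above the complex of the two partners at B3LYP-D3(BJ)/ma-def2-SVP (with p functions on hydrogen) in a conductor-like polarizable continuum model of acetonitrile. Beside it stands a barrier of 31.1 kcal/mol in electronic energy above the complex of the two partners at ωB97M-V/def2-TZVP//B3LYP-D3(BJ)/ma-def2-SVP (with p functions on hydrogen) in a conductor-like polarizable continuum model of acetonitrile.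

S1 and S6 are the atoms to look at on the product side of the transition state, where on the computed path at 95% of the stretch of the path in which the bonds change the electronic energy at B3LYP-D3(BJ)/ma-def2-SVP (with p functions on hydrogen) in a conductor-like polarizable continuum model of acetonitrile is 12.0 kcal/mol above the complex of the two partners, with S1-C2 at 1.91 Å (bond order 0.91), C2-S6 at 2.83 Å (0.06). At 95% of that stretch the path is not yet at its end: the energy there lies 8.1 kcal/mol above the minimum at the product end of the path. The step has a 3.9 kcal/mol reaction energy in electronic energy between the minima at the two ends of the path at B3LYP-D3(BJ)/ma-def2-SVP (with p functions on hydrogen) in a conductor-like polarizable continuum model of acetonitrile.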